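In `C[B:8](C)[C:4](C)(C)[C:1](CC#N)=[O:2]>>C[B:8](C)[O:2][C:1](CC#N)=[C:4](C)C`, the bond to be made is B8-O2 and the bond to be broken is B8-C4. As drawn, from left to right, this step is a 1,3-shift of boron from carbon to oxygen in an alpha-boryl ketone. The reactant, `C[B:8](C)[C:4](C)(C)[C:1](=[O:2])CC#N`, is a ketone whose carbonyl carbon C1 is doubly bonded to O2. C1 carries two carbon substituents: a cyanomethyl group, in which a methylene links C1 to the cyano group, and the quaternary carbon C4. Besides its bond to C1, C4 bears two methyl groups and the boron atom B8. B8 carries two methyl groups and C4, and it has no formal charge. O2 is bound to C1 alone. In the product, `C[B:8](C)[O:2][C:1](CC#N)=[C:4](C)C`, a boron enolate, the new bond is B8-O2, C4-C1 rises to a double bond and C1-O2 drops to a single bond; B8 now bears O2 and its two methyl groups, and C4 bears two methyl groups and no boron. Gas phase, electronic energies, barriers from the reactant at its lowest located minimum; the geometries come from B3LYP-D3(BJ)/def2-SVP. From B3LYP/def2-SVP to B3LYP-D3(BJ)/def2-SVP this step's barrier goes from 12.4 kcal/mol to 14.8 kcal/mol: by +2.4 kcal/mol. The median move among 88 steps of its class computed alike is +0.9 kcal/mol; eight of ten are found in the span from 0.0 kcal/mol to +2.4 kcal/mol: this step lies at the upper edge of that span. The class's median move, +0.9 kcal/mol, is smaller than the allowance, so it is the allowance that counts; the B3LYP-D3(BJ)/def2-SVP barrier of a next step computed alike is estimated from its B3LYP/def2-SVP barrier by adding the class's median, and 1.5 kcal/mol is the allowance: no fewer than eight of ten counted steps lay within the allowance. This step itself: 12.4 kcal/mol at B3LYP/def2-SVP against 14.8 kcal/mol at B3LYP-D3(BJ)/def2-SVP, 2.4 kcal/mol apart; with the median added 13.3 kcal/mol, 1.5 kcal/mol apart: within the allowance. This step is not among the 88 steps counted.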